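I have two molecules in front of me: partner A is `C[N-:1][N+:5]#[C:8]C(C)(C)C`, which bears N1, N5 and C8, and partner B is `[CH2:2]=[N:3]C(F)(F)F`, which bears C2 and N3. I begin with their frontier orbitals. Partner A has the HOMO of partner A at -5.7 eV at B3LYP-D3(BJ)/def2-SVP and the LUMO of partner A at -0.3 eV at B3LYP-D3(BJ)/def2-SVP. Partner B has the HOMO of partner B at -8.4 eV at B3LYP-D3(BJ)/def2-SVP and the LUMO of partner B at -1.7 eV at B3LYP-D3(BJ)/def2-SVP.

Now the whole change as drawn: `CC(C)(C)[C:8]#[N+:5][N-:1]C.FC(F)(F)[N:3]=[CH2:2]>>CC(C)(C)[C:8]1=[N:5][N:1](C)[CH2:2][N:3]1C(F)(F)F`. As drawn, from left to right, this step is a 1,3-dipolar cycloaddition of a nitrile imine to an imine.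

I read off the structures. Two bonds form, C8-N3 and N1-C2, and the product is a five-membered ring. N3-C2 drops to a single bond, and C8-N5 drops from a triple to a double bond. C8 carries the tert-butyl group and N1 a methyl group. N3 bears the trifluoromethyl group, and C2 is a methylene end. That leaves me with several open questions. Which way do electrons move? How far apart are the reacting ends at the saddle point? How far has each bond come there? What does the bending cost?

I take the orbitals again and pair them across the partners. The gap from the HOMO of partner B to the LUMO of partner A at B3LYP-D3(BJ)/def2-SVP, 8.0 eV, is larger than the gap from the HOMO of partner A to the LUMO of partner B at B3LYP-D3(BJ)/def2-SVP, 4.0 eV.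

Next, the geometry. The saddle point has C8-N3 at 2.45 Å and N1-C2 at 2.08 Å at the transition state, with a single imaginary frequency of 199i cm-1. For scale, the finished ring has C8-N3 measuring 1.44 Å at the product end of the path and N1-C2 measuring 1.45 Å.

Lengths alone leave the progress open, so I turn to bond orders. By bond order is meant the Wiberg bond order in the IAO basis, by charge the IAO charge, at B3LYP-D3(BJ)/def2-SVP. The new bonds carry a C8-N3 bond order of 0.16 at the transition state and an N1-C2 bond order of 0.36. Inside the old skeletons I find a C8-N5 bond order of 2.23, an N3-C2 bond order of 1.57 and an N1-N5 bond order of 1.34.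

I want this as progress. C8-N3 has made 12% of its change in bond order, and N1-C2 has made 28% of its change in bond order. On average the two forming bonds stand at 20% of their change in bond order. This is an early transition state. Along the path the bonds change in one stage.

Now the electrons. Partner A has given up 0.24 e of charge at the transition state, and partner B has taken up 0.24 e of charge at the transition state.

On to the energies. The level is ωB97M-V/def2-TZVP//B3LYP-D3(BJ)/def2-SVP in the gas phase, the energies are given in electronic energy and a barrier is counted from the complex of the two partners, unless something else is named. Bending comes next. Partner A needs 10.3 kcal/mol of electronic energy to distort partner A into its transition-state shape at B3LYP-D3(BJ)/def2-SVP in the gas phase. Partner B needs 7.4 kcal/mol of electronic energy to distort partner B into its transition-state shape at B3LYP-D3(BJ)/def2-SVP in the gas phase. Against that cost stands an electronic interaction energy of -27.0 kcal/mol between the two distorted partners at the transition state at B3LYP-D3(BJ)/def2-SVP in the gas phase.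

How high is the climb? The calculation gives a barrier of 2.3 kcal/mol above the complex of the two partners, in electronic energy at ωB97M-V/def2-TZVP//B3LYP-D3(BJ)/def2-SVP in the gas phase. Where does the step end? It ends with a reaction energy of -57.0 kcal/mol between the minima at the two ends of the path, in electronic energy at ωB97M-V/def2-TZVP//B3LYP-D3(BJ)/def2-SVP in the gas phase.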